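On seeing `O1[CH:6]=[N:8][NH:1][CH:3]=[CH:4]1`, the forecaster thought of a ring contraction. In the six-membered ring the carbons C6 and C4 both hang on the ring oxygen, and the step joins them. The product `O1[C@H:6]2[N:8]=[NH+:1][CH-:3][C@@H:4]12` therefore holds a three-membered ring of the oxygen, C6 and C4, which shares the new bond with a five-membered ring of C6, N8, N1, C3 and C4. In the drawing of the product N1 carries a positive and C3 a negative formal charge. The bond C6-C4 forms; no bond of the drawing breaks.

The forecaster reasoned that the product should lie high above the reactant. It reasoned that the reactant's conjugated double bonds would be given up. The forecaster argued that the separated charges would have no surroundings to steady them. The small ring fused onto the five-membered ring was expected to add a further cost. The forecaster concluded that the transition state should be late. The forecaster pictured the new carbon-carbon bond as largely made at that point, and it reasoned that the distance would still stand above its final value. The forecaster held that the same three costs should show up in the barrier, and it guessed a very high one.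

The geometry comes before the energies. At the saddle point the reacting atoms form a ring of three atoms, and the calculation places C6-C4 at 1.73 Å at the transition state. The end of the closure is marked by C6-C4 at 1.55 Å at the product end of the path. How much of a bond this distance stands for is a question of bond orders; bond orders are Wiberg bond orders in the IAO basis and charges are IAO charges, at B3LYP-D3(BJ)/def2-SVP. The calculation gives a bond order of 0.61 for C6-C4 at the transition state, and C6-C4 has made 73% of its change in bond order. Around the five-membered ring it finds a bond order of 1.31 for C4-C3, a bond order of 1.35 for N1-C3 and a bond order of 1.35 for C6-N8. As for the course of these changes, along the path the bonds change in one stage.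

The charges on the two carbons that join can be followed too. For the starting ring the calculation gives a charge of 0.17 e on C6 at the reactant end of the path and a charge of -0.01 e on C4. At the saddle point it gives a charge of 0.14 e on C6 at the transition state and a charge of 0.00 e on C4.

Now the energies, for which a convention is needed: barriers are counted from the minimum at the reactant end of the path; unless something else is named they are given in electronic energy, in the gas phase, at ωB97M-V/def2-TZVP//B3LYP-D3(BJ)/def2-SVP. The calculation gives a 25.3 kcal/mol barrier in electronic energy above the minimum at the reactant end of the path at ωB97M-V/def2-TZVP//B3LYP-D3(BJ)/def2-SVP in the gas phase. The choice of functional can be checked on the same geometry: the same saddle point gives a barrier in electronic energy above the minimum at the reactant end of the path in the gas phase of 26.0 kcal/mol at B3LYP-D3(BJ)/def2-SVP, 24.9 kcal/mol at M06-2X/def2-TZVP and 25.3 kcal/mol at ωB97M-V/def2-TZVP. For the step as a whole the calculation gives a reaction energy of 23.7 kcal/mol in electronic energy between the minima at the two ends of the path at ωB97M-V/def2-TZVP//B3LYP-D3(BJ)/def2-SVP in the gas phase.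

The verdicts can be taken item by item. On the position of the saddle point along the path, the blind forecast that the transition state would be late holds: the saddle point is late. On the length of the closing bond, the blind forecast of 1.85 Å for C6-C4 at the transition state came out 0.12 Å too long, which counts as a hit. On the height of the climb, the blind forecast of 52.0 kcal/mol for the barrier in electronic energy above the minimum at the reactant end of the path at ωB97M-V/def2-TZVP//B3LYP-D3(BJ)/def2-SVP in the gas phase came out 26.7 kcal/mol too high.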